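In `CO[C:5](C)=[C:4]=O.C1C[CH:9]=[CH:8]1>>CO[C@:5]1(C)[C:4](=O)[C@H:8]2CC[C@@H:9]12`, a methoxy group and a methyl group sit on C5, and a doubly bonded oxygen sits on C4. As drawn, from left to right, this step is a [2+2] cycloaddition of a ketene with an alkene to a cyclobutanone. The ketene `CO[C:5](C)=[C:4]=O` has a double bond between C5 and C4, and C5 bears no hydrogen. C4 has only two neighbours, C5 and the oxygen. The alkene `C1C[CH:9]=[CH:8]1` is cyclobutene, a four-membered carbon ring with a double bond between C8 and C9. Each of these two atoms bears one hydrogen, and the other two ring atoms are methylene groups. The product `CO[C@:5]1(C)[C:4](=O)[C@H:8]2CC[C@@H:9]12` is a single molecule built from two four-membered carbon rings that share the C8-C9 bond. Two bonds form: C5-C9 links the carbon bearing the methoxy group to one alkene carbon, and C4-C8 links the carbonyl carbon to the other. C5-C4 drops to a single bond, and C8-C9 drops to a single bond. In the product, C5 has four neighbours: the methoxy oxygen, the methyl carbon, C4 and C9. C4 is now a ketone carbon lying between C5 and C8. The product is drawn with a defined configuration at C5, C8 and C9.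
All energies are electronic energies in the gas phase; one set of geometries, optimised at B3LYP-D3(BJ)/def2-SVP, serves both levels; each reaction energy is taken between the separate, relaxed molecules of the two sides. The reaction energy of this step is -37.7 kcal/mol at M06-2X/def2-TZVP, -41.0 kcal/mol at ωB97M-V/def2-TZVP: a shift of -3.3 kcal/mol. For this class (85 counted steps), shifts run from -3.6 kcal/mol to -2.5 kcal/mol in eight cases of ten, with a median of -2.9 kcal/mol; this step, one of those counted, lies inside that span. As to a further step of the class, the estimate of the reaction energy at ωB97M-V/def2-TZVP is the value at M06-2X/def2-TZVP less 2.9 kcal/mol, with a margin of 0.7 kcal/mol, as far as that span reaches from the median; it is the shift's spread that the margin measures: how near either level comes to the true value is another matter. On this step: -37.7 kcal/mol less 2.9 kcal/mol gives -40.6 kcal/mol; at ωB97M-V/def2-TZVP the calculation gives -41.0 kcal/mol, a gap of 0.4 kcal/mol, inside the margin.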